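Two bonds have to be made in `CC(=O)/[CH:8]=[N+:6](/C)[O-:2].C1CC1[CH:5]=[CH2:7]>>CC(=O)[C@H:8]1[N:6](C)[O:2][C@H:5](C2CC2)[CH2:7]1`, C8-C7 and O2-C5, and no bond is drawn as broken outright: C8-N6 drops to a single bond, and C7-C5 drops to a single bond. The step drawn here, read from left to right, is a 1,3-dipolar cycloaddition of a nitrone to an alkene. The product `CC(=O)[C@@H:8]1[CH2:7][C@@H:5](C2CC2)[O:2][N:6]1C` is a five-membered ring of C8, N6, O2, C5 and C7, with the acetyl group on C8, the methyl group on N6 and the cyclopropyl group on C5. The transition state in question is endo, with the acetyl carbonyl group s-trans to the reacting C8-N6 double bond, and its reacting atoms form a ring of five atoms. How high is its barrier? From which starting point is that height counted? How far does the number move when the geometries stay and the energy method changes? And where does the step lead?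

As a convention, here the level is ωB97M-V/def2-TZVP//B3LYP-D3(BJ)/def2-SVP in the gas phase, energies are told in electronic energy and a barrier is measured from the separated molecules, save where something else is named. The saddle point then carries a 13.5 kcal/mol barrier above the separated molecules, in electronic energy at ωB97M-V/def2-TZVP//B3LYP-D3(BJ)/def2-SVP in the gas phase. The two partners also form a complex at the reactant end of the path, and this minimum is a starting point of its own. From that minimum, the same saddle point carries a 19.3 kcal/mol barrier above the complex of the two partners, in electronic energy at ωB97M-V/def2-TZVP//B3LYP-D3(BJ)/def2-SVP in the gas phase. The two zeros can also be compared on the level that supplied the geometries. Counted from the complex of the two partners the barrier in electronic energy at B3LYP-D3(BJ)/def2-SVP in the gas phase is 7.8 kcal/mol higher than counted from the separated molecules. The depth of the complex is no sharp number here: in a double-zeta basis close partners borrow each other's basis functions, and that lowers both the complex and the transition state by a few kcal/mol against the separated molecules.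

What does each energy method give on the same geometries? With the saddle point and the minima on both sides kept as optimised at B3LYP-D3(BJ)/def2-SVP, the barrier in electronic energy above the separated molecules in the gas phase comes to 9.4 kcal/mol at B3LYP-D3(BJ)/def2-SVP, 9.0 kcal/mol at B3LYP-D3(BJ)/6-31G(d), 10.2 kcal/mol at M06-2X/6-31G(d), 15.7 kcal/mol at ωB97X-D/def2-TZVP and 13.5 kcal/mol at ωB97M-V/def2-TZVP. Within one functional, in electronic energy in the gas phase, the change from B3LYP-D3(BJ)/def2-SVP to B3LYP-D3(BJ)/6-31G(d)//B3LYP-D3(BJ)/def2-SVP moves the barrier, counted from the separated molecules, by 0.4 kcal/mol: the two values count as about the same. Next, in electronic energy in the gas phase, the change from B3LYP-D3(BJ)/def2-SVP to M06-2X/6-31G(d)//B3LYP-D3(BJ)/def2-SVP moves the barrier, counted from the separated molecules, by 0.8 kcal/mol: the two values count as about the same. Finally, in electronic energy in the gas phase, the change from B3LYP-D3(BJ)/def2-SVP to ωB97X-D/def2-TZVP//B3LYP-D3(BJ)/def2-SVP raises the barrier, counted from the separated molecules, by 6.3 kcal/mol.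

The step shows a -20.2 kcal/mol reaction energy between the minima at the two ends of the path, in electronic energy at B3LYP-D3(BJ)/def2-SVP in the gas phase. The path has a -28.3 kcal/mol reaction energy between the minima at the two ends of the path, in electronic energy at ωB97M-V/def2-TZVP//B3LYP-D3(BJ)/def2-SVP in the gas phase.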